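`[Cl:8][C:7][Cl:1].CN(C)C(=O)[C:3]#[C:5]c1ccccc1`

Note to self, starting with the groups at the reacting atoms as drawn. C3 carries the dimethylamide group, attached through its carbonyl carbon; that carbon also has the oxygen and the nitrogen, and the nitrogen has two methyl groups. C5 carries a phenyl ring, attached directly, with nothing else on the ring. C7 carries two chlorines, Cl8 and Cl1, and has no other neighbour. The reaction runs `[Cl:8][C:7][Cl:1].CN(C)C(=O)[C:3]#[C:5]c1ccccc1>>CN(C)C(=O)[C:3]1=[C:5](c2ccccc2)[C@@:7]1([Cl:8])[Cl:1]`. The step drawn here, read from left to right, is an addition of a singlet carbene to an alkyne (a cyclopropene forms).

Now the atoms one at a time. On the left, C7 has its two chlorines as its two neighbours and stands as a small molecule of its own. The other molecule is a chain running through the alkyne: phenyl ring, C5, C3, carbonyl carbon, nitrogen. C3 and C5 are joined by a triple bond and each has one further neighbour, so the two alkyne carbons differ in what they carry: the dimethylamide group on C3, the phenyl ring on C5.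

On the right, C7 has four neighbours: Cl8, Cl1, C3 and C5. The two new bonds are C7-C3 and C7-C5, and both form in the same step as drawn. The drawing has C3-C5 as a triple bond on the left and as a double bond on the right. Every atom on the left is in the one product, and the drawing shows nothing leaving. The chlorines remain on C7, and C3 and C5 keep their groups, so each of those two carbons now has three neighbours. The carbonyl group and the phenyl ring, each next to a reacting atom, look the same on both sides of the arrow.

The product has a three-membered ring with a double bond in it. Its ring atoms are C3, C5 and C7. C3 and C5 carry different groups, so C7-C3 and C7-C5 are two different bonds, and each can be followed on its own.

A path was followed from the saddle point down to both ends. How far have C7-C3 and C7-C5 come at that saddle point, and where does this step stand among others of its class?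

Energies are electronic, at B3LYP-D3(BJ)/def2-SVP in the gas phase, counted from the complex of the two partners; how far a bond has come means the share made of its change in Wiberg bond order between the path's two ends. 3.4 kcal/mol up to the saddle point, -70.5 kcal/mol from end to end of the path. The saddle point in numbers: C7-C3 2.61 Å (bond order 0.18) and C7-C5 2.27 Å (bond order 0.22). The 45 steps of its class, computed alike, have a median of 26% for how far the two forming bonds have come at the saddle point, and eight of ten lie between 18% and 31%; here it is 19% on the mean: this step lies at the lower edge of that span, within a point of its end. These steps split at their median reaction energy, -66.8 kcal/mol: the more downhill half has its saddle points at a median of 26%, the other half at 24%: 2 points apart, the more downhill half the further along, but step by step the tie runs the other way (a correlation of +0.56 between reaction energy and progress): in this class the two halves do not part clearly; this step is of the more downhill half. The 87 classes computed alike, cut in three by their median reaction energies: in the most downhill third (-107.9 kcal/mol to -31.5 kcal/mol) the classes' saddle points lie at a median of 27%, in the middle third at 39%, in the third at the uphill end (-9.5 kcal/mol to +39.7 kcal/mol) at 51%; this step's class, at -66.8 kcal/mol, is of the first third; for related steps textbooks know this direction, the more downhill the earlier the saddle point, as the Hammond postulate; inside this step's own class, as said, the halves do not show it. In this step's class the bonds have come within 8 points of the class's median in eight of ten or more of the steps: so much to allow for on a next step of the class.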